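A: The forecaster could see the structures, the bonds that change and what was asked. It could see no number from the calculation. The reaction as drawn is `C1C(S(N[c:5]2ccc(F)[c:9]([cH:1]2)C(=O)Nc2ccc(F)c(F)c2)(=O)=O)CCC1.[CH3:6]>>C1=C([C:9](C(Nc2cc(c(cc2)F)F)=O)[C@H:1]([CH3:6])[C:5](NS(=O)(C2CCCC2)=O)=C1)F`.

B: What happens to the atoms?

A: The change drawn is an attack of a small carbon radical on a ring carbon of a six-membered aromatic ring. C1-C6 forms between the methyl carbon C6 and the ring carbon C1. C9-C1 and C1-C5 each turns into a single bond. C1 carries a hydrogen and is bonded to C9 and C5. C9 bears the amide carbonyl, and C5 bears the sulfonamide nitrogen.

B: What reasoning came from those structures?

A: The forecaster expected a real electronic barrier because the addition would cost the ring its aromatic character. The forecaster reasoned that the unpaired electron of the adduct would spread onto C9 and C5. It expected the amide carbonyl and the sulfonamide nitrogen to help carry that spin. It reasoned that the saddle point would be early, so it expected only a modest lowering of the barrier.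

B: And the fluorine and the two flanking groups?

A: The forecaster judged that the fluorine would make the ring slightly electron-poor, which should suit a mildly nucleophilic methyl radical. The forecaster expected little hindrance from the flanking groups.

B: Where did that leave the two guesses?

A: The forecaster expected the barrier to come out a little below that of benzene. It expected C1-C6 to stay long at the transition state, with only slight pyramidalization at C1.

B: So how large is the barrier?

A: Numbers mean gas-phase electronic energy, measured from the isolated molecules. OrbMol v2 (a neural network potential) produced both energies and geometries. The climb comes out as a barrier of 5.0 kcal/mol. The blind guess of 7.0 kcal/mol for the barrier came out 2.0 kcal/mol too high. The path was followed from one initial conformer.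

B: What about the energy of the whole step?

A: The adduct lies at a -22.5 kcal/mol reaction energy, between the separated, relaxed molecules of both sides.

B: How do the two ring bonds at C1 look?

A: The computation returns C9-C1 at 1.39 Å in the path's first minimum and a C1-C5 distance of 1.38 Å at the reactant end. Beside these stand a C9-C1 distance of 1.41 Å in the transition structure and a C1-C5 distance of 1.41 Å at the saddle point. The third picture has C9-C1 at 1.51 Å at the path's end and a C1-C5 distance of 1.50 Å at the path's product end.

B: And the new bond?

A: The optimised adduct has a C1-C6 separation of 1.55 Å at the end of the path. Against that stands a C1-C6 distance of 2.24 Å in the transition structure. The guess of 2.29 Å for C1-C6 turned out 0.05 Å too long. The potential was fitted to ωB97M-V with def2-TZVPD. To match DFT on similar steps, the energy of the separated reactants was raised by four tenths of a kcal/mol.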